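`COc1ccc([C@H:3]2[CH:11]=[CH:9][CH2:7][CH:10]=[CH:6]2)cc1`

On C3 of `COc1ccc([CH:3]2[CH:11]=[CH:9][CH2:7][CH:10]=[CH:6]2)cc1` sit two things: an aryl group, which is a benzene ring with a methoxy group para to the link, and the hydrogen H3. C7 is the ring carbon opposite, three bonds from C3 along either arc, and it is a methylene carbon bearing H7 and one further hydrogen. The reaction as drawn: `COc1ccc([C@H:3]2[CH:11]=[CH:9][CH2:7][CH:10]=[CH:6]2)cc1>>COc1ccc(-[c:3]2[cH:11][cH:9][cH:7][cH:10][cH:6]2)cc1.[H][H]`. As drawn, from left to right, this step is a loss of dihydrogen from a cyclohexa-1,4-diene to an arene.

The ring of the reactant has six carbons. C3 is bonded to C11 and C6, C7 to C9 and C10, and the two double bonds as drawn are C11-C9 and C10-C6. Each double bond therefore joins a neighbour of C3 to a neighbour of C7. C11, C9, C10 and C6 bear one hydrogen each, and these four hydrogens are in no bond that changes. The methoxy-bearing ring carries no reacting label, and the link from it to C3 stays a single bond as drawn.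

Two bonds to hydrogen break: H3-C3 and C7-H7. One new bond forms, H3-H7, between the hydrogen from C3 and the hydrogen from C7. Around the ring, C3-C11, C3-C6, C9-C7 and C7-C10 each gain double-bond character, while C11-C9 and C10-C6 stop being localised double bonds.

New in the product `COc1ccc(-[c:3]2[cH:11][cH:9][cH:7][cH:10][cH:6]2)cc1` is a second benzene ring, made from the six carbons of the old ring and linked through C3 to the methoxy-bearing ring. C3 now bears the aryl group and no hydrogen, and C7 bears one hydrogen. H3 and H7 end up in `[H][H]`.

Both barriers count from the reactant at its lowest located minimum, at B3LYP-D3(BJ)/def2-SVP in the gas phase, with geometries and harmonic frequencies of that level; in this class one molecule passes through the saddle point. Vibrations keep half a quantum each even at absolute zero: the zero-point energy; its change on the way to the saddle point goes into the barrier. In electronic energy 44.9 kcal/mol, with zero-point energy 39.8 kcal/mol: this reaction's correction comes to -5.1 kcal/mol. 74 reactions counted for the class: a median correction of -4.6 kcal/mol, four in five between -5.0 kcal/mol and -4.4 kcal/mol. Taking 4.6 kcal/mol off the electronic barrier of each of these reactions gave the one with zero-point energy to within 0.4 kcal/mol in at least four cases in five: the margin to keep. Here: 44.9 kcal/mol less 4.6 kcal/mol leaves 40.3 kcal/mol, against 39.8 kcal/mol computed: 0.5 kcal/mol apart, outside the margin.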